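`CC[N+:9](=[CH2:1])[O-:3].COC(OC)[C:4]#[CH:6]`

We begin with the ring of five reacting atoms at the saddle point, C1, N9, O3, C4 and C6, and we write the step out underneath it: `CC[N+:9](=[CH2:1])[O-:3].COC(OC)[C:4]#[CH:6]>>CC[N:9]1[CH2:1][CH:6]=[C:4](C(OC)OC)[O:3]1`.

The step drawn here, read from left to right, is a 1,3-dipolar cycloaddition of a nitrone to an alkyne.

Let us read the left side. C1 is a methylene end, double-bonded to N9; N9 carries the ethyl group and a formal positive charge, and O3 on N9 carries a formal negative charge. In the second molecule, C6 is the terminal alkyne carbon, and C4 bears the carbon with the two methoxy groups. On the right, C1-C6 forms and O3-C4 forms. C1-N9 drops to a single bond, and C6-C4 is now drawn as a double bond.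

The saddle point and the minima on both sides are optimised at B3LYP-D3(BJ)/def2-SVP in gas phase, and every other level on our board is a single point on those geometries. Two questions stand open. How high is the barrier at the geometry's own level? And what does each other level give for this same saddle point?

Energies are given in electronic energy at B3LYP-D3(BJ)/def2-SVP in the gas phase and a barrier is counted from the separated molecules, unless something else is named. For the climb, the calculation gives a 5.4 kcal/mol barrier at B3LYP-D3(BJ)/def2-SVP in the gas phase, in electronic energy, above the separated molecules. Across the whole step we write down a reaction energy of -52.9 kcal/mol at B3LYP-D3(BJ)/def2-SVP in the gas phase, in electronic energy, between the separate, relaxed molecules of the two sides.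

Now we go along the board, one name after another, and start with B3LYP/6-31G(d). On those geometries the climb comes out as a 12.5 kcal/mol barrier at B3LYP/6-31G(d)//B3LYP-D3(BJ)/def2-SVP in the gas phase, in electronic energy, above the separated molecules. For the two ends of the step we note a reaction energy of -47.3 kcal/mol at B3LYP/6-31G(d)//B3LYP-D3(BJ)/def2-SVP in the gas phase, in electronic energy, between the separate, relaxed molecules of the two sides. With B3LYP-D3(BJ)/def2-SVP as the reference, B3LYP/6-31G(d)//B3LYP-D3(BJ)/def2-SVP gives a barrier, counted from the separated molecules, that is 7.1 kcal/mol higher, in electronic energy in the gas phase.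

Next on the board stands M06-2X/def2-TZVP. Here the climb comes out as an 11.9 kcal/mol barrier at M06-2X/def2-TZVP//B3LYP-D3(BJ)/def2-SVP in the gas phase, in electronic energy, above the separated molecules. The step as a whole carries a reaction energy of -50.6 kcal/mol at M06-2X/def2-TZVP//B3LYP-D3(BJ)/def2-SVP in the gas phase, in electronic energy, between the separate, relaxed molecules of the two sides. With B3LYP-D3(BJ)/def2-SVP as the reference, M06-2X/def2-TZVP//B3LYP-D3(BJ)/def2-SVP gives a barrier, counted from the separated molecules, that is 6.5 kcal/mol higher, in electronic energy in the gas phase.

Then we take one name with two basis sets, beginning with ωB97X-D/def2-SVP. We write an 8.0 kcal/mol barrier at ωB97X-D/def2-SVP//B3LYP-D3(BJ)/def2-SVP in the gas phase, in electronic energy, above the separated molecules beside it, and with that goes a reaction energy of -58.3 kcal/mol at ωB97X-D/def2-SVP//B3LYP-D3(BJ)/def2-SVP in the gas phase, in electronic energy, between the separate, relaxed molecules of the two sides. With B3LYP-D3(BJ)/def2-SVP as the reference, ωB97X-D/def2-SVP//B3LYP-D3(BJ)/def2-SVP gives a barrier, counted from the separated molecules, that is 2.6 kcal/mol higher, in electronic energy in the gas phase.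

The second basis set brings us to ωB97X-D/def2-TZVP. What stands there for the climb is a 13.1 kcal/mol barrier at ωB97X-D/def2-TZVP//B3LYP-D3(BJ)/def2-SVP in the gas phase, in electronic energy, above the separated molecules. Its entry for the whole step is a reaction energy of -50.7 kcal/mol at ωB97X-D/def2-TZVP//B3LYP-D3(BJ)/def2-SVP in the gas phase, in electronic energy, between the separate, relaxed molecules of the two sides. With B3LYP-D3(BJ)/def2-SVP as the reference, ωB97X-D/def2-TZVP//B3LYP-D3(BJ)/def2-SVP gives a barrier, counted from the separated molecules, that is 7.7 kcal/mol higher, in electronic energy in the gas phase.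

One name remains, ωB97M-V/def2-TZVP. On the same geometries we note an 11.0 kcal/mol barrier at ωB97M-V/def2-TZVP//B3LYP-D3(BJ)/def2-SVP in the gas phase, in electronic energy, above the separated molecules. The two ends of the step are separated by a reaction energy of -52.5 kcal/mol at ωB97M-V/def2-TZVP//B3LYP-D3(BJ)/def2-SVP in the gas phase, in electronic energy, between the separate, relaxed molecules of the two sides. With B3LYP-D3(BJ)/def2-SVP as the reference, ωB97M-V/def2-TZVP//B3LYP-D3(BJ)/def2-SVP gives a barrier, counted from the separated molecules, that is 5.6 kcal/mol higher, in electronic energy in the gas phase.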